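`c1ccc(/[CH:5]=[CH:2]/[O:8][CH2:9][C:1]#[CH:6])cc1`

A phenyl ring sits on C5, and C5 shares a double bond with C2, which bears a hydrogen and the ether oxygen O8 in `c1ccc(/[CH:5]=[CH:2]/[O:8][CH2:9][C:1]#[CH:6])cc1>>c1ccc([C@H:5]([CH:6]=[C:1]=[CH2:9])[CH:2]=[O:8])cc1`. On the far side of O8 stands the methylene carbon C9, which carries the alkyne C1 and C6, with a hydrogen on the end atom C6. As drawn, from left to right, this step is a propargyl Claisen-type [3,3]-sigmatropic rearrangement to an allene.

Which atoms are the ends of the reacting chain? Read from the phenyl-bearing carbon, the chain runs C5, C2, O8, C9, C1, C6. Its two ends, C5 and C6, share no bond in the reactant. Each of them bears one hydrogen, and C5 also carries the phenyl ring. At the saddle point these reacting atoms form a ring of six atoms.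

Which bonds are made and which are lost? One bond forms, the new single bond C5-C6, and one breaks, O8-C9. The other four bonds of the chain stay in place and change their order. C2-O8 rises to a double bond, and C5-C2 drops to a single bond. C9-C1 rises to a double bond, and C1-C6 drops from a triple bond to a double bond.

What is new in the product, `[CH2:9]=[C:1]=[CH:6][C@H:5]([CH:2]=[O:8])c1ccccc1`? C5 now bears four different groups: a hydrogen, the phenyl ring, the formyl group of C2 and O8, and the allene chain of C6, C1 and C9, which ends in a methylene group. The drawn structure marks C5 as a stereocentre.

Gas phase, electronic energies, barriers from the reactant at its lowest located minimum; the geometries come from B3LYP-D3(BJ)/def2-SVP. -1.6 kcal/mol: by so much this step's barrier moves from B3LYP-D3(BJ)/def2-SVP, 26.6 kcal/mol, to B3LYP-D3(BJ)/def2-TZVP, 25.0 kcal/mol. For that change the class's median is -1.1 kcal/mol over 112 steps computed alike; eight of ten lie between -1.8 kcal/mol and +0.3 kcal/mol; this step lies inside that span. The barrier at B3LYP-D3(BJ)/def2-SVP with the class's median added came within 1.4 kcal/mol of the barrier at B3LYP-D3(BJ)/def2-TZVP in eight of ten or more of these steps: allow for as much on a next step of the class. This step's own sum, 25.5 kcal/mol, misses its barrier at B3LYP-D3(BJ)/def2-TZVP by 0.5 kcal/mol: within the allowance; without the median added the miss is 1.6 kcal/mol; this step is one of the 112 steps counted.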